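`CC(C)(C)OC(=O)[C:5]1=[CH:1][CH2:8][CH2:2]1>>CC(C)(C)OC(=O)[C:5]([CH:1]=[CH2:8])=[CH2:2]` is the tert-butoxycarbonyl member, and `N#Cc1cccc([C:5]2=[CH:1][CH2:8][CH2:2]2)c1>>N#Cc1cccc([C:5]([CH:1]=[CH2:8])=[CH2:2])c1` is the 3-cyanophenyl member. Each of the two reactions drawn here, read from left to right, is an electrocyclic ring opening of a cyclobutene.

The ring and the reacting atoms are the same in both. Each starting molecule is a cyclobutene, a carbocycle of four atoms with one double bond and one substituent. In the labelled ring, C5 carries the substituent and is double-bonded to C1; C1 is joined to C8, C8 to C2, and C2 back to C5. C1 bears one hydrogen, and C8 and C2 are methylene carbons. In each reaction one bond breaks, C8-C2, and that opens the ring. C8-C1 rises to a double bond, C5-C2 rises to a double bond, and C1-C5 drops to a single bond. The one group that changes is the substituent on C5. In the tert-butoxycarbonyl member it is a tert-butyl ester joined to C5 through its carbonyl carbon; in the 3-cyanophenyl member it is a benzene ring joined to C5 through one ring carbon, with the cyano group meta to that carbon. C5 stands next to C2, an end of the broken bond, and is itself an end of both C1-C5 and C5-C2. Each product is an open chain of four carbons, C2, C5, C1 and C8, with a double bond at each end and the group on the inner carbon C5.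

The geometries come from B3LYP-D3(BJ)/def2-SVP for both levels; no lower barrier is named where the two lie within 1.0 kcal/mol; all barriers here are electronic energies in the gas phase; the zero of both barriers is the reactant at its lowest located minimum. For the tert-butoxycarbonyl member the barrier at B3LYP/def2-SVP is 35.1 kcal/mol, for the 3-cyanophenyl member it is 36.2 kcal/mol; between the two lies a gap of 1.1 kcal/mol, the tert-butoxycarbonyl member being the lower. At B3LYP-D3(BJ)/def2-SVP one finds a barrier of 34.4 kcal/mol for the tert-butoxycarbonyl member and of 35.4 kcal/mol for the 3-cyanophenyl member; at 1.0 kcal/mol apart the two are too close to call. With the change of level the tert-butoxycarbonyl member's barrier moves by -0.7 kcal/mol and the 3-cyanophenyl member's by -0.8 kcal/mol; taken as the 3-cyanophenyl member's barrier less the tert-butoxycarbonyl member's, the gap is +1.1 kcal/mol at B3LYP/def2-SVP and +1.0 kcal/mol at B3LYP-D3(BJ)/def2-SVP, a move of 0.1 kcal/mol. Across 177 counted pairs of 120 reactions in this class, the same change of level moves a barrier by 0.7 kcal/mol in the median and a pair's gap by 0.1 kcal/mol, sizes without sign; eight of ten gaps move by 0.8 kcal/mol or less; 113 of the pairs have a gap that is called at B3LYP/def2-SVP: at B3LYP-D3(BJ)/def2-SVP the order is kept in 107 of these, turned round in none and too close to call in 6; the count takes in this pair too. If a further pair of this class is in question, the gap at B3LYP-D3(BJ)/def2-SVP is estimated as the gap at B3LYP/def2-SVP, plus or minus 0.8 kcal/mol in eight cases of ten; a barrier by itself moves by 0.7 kcal/mol in the median, at least twice as far as a gap (0.1 kcal/mol); how true either level is lies outside these numbers. This pair's gap moves by 0.1 kcal/mol, within the allowance of 0.8 kcal/mol; the pair's order, called at B3LYP/def2-SVP, comes too close to call at B3LYP-D3(BJ)/def2-SVP.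

How often such an estimate holds was counted on some computed cases of the class; for further cases it may hold less often.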